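Notes on this step, for later use. The reaction as drawn: `Cl[Si:5]Cl.Fc1ccc([SiH3:8])cc1>>Fc1ccc([SiH2:8][SiH:5](Cl)Cl)cc1`. Si5 carries two chlorine atoms and nothing else. Si8 carries a fluorophenyl ring, with the fluorine para to silicon, and two hydrogens besides H8. In the product, Si5 bears both chlorines, the former H8 and Si8. Partner A is `Cl[Si:5]Cl`, which bears Si5, and partner B is `Fc1ccc([SiH3:8])cc1`, which bears H8 and Si8. So Si5-Si8 forms, Si5-H8 forms and Si8-H8 breaks.

The step drawn here, read from left to right, is an insertion of a silylene into the Si-H bond of a hydrosilane.

By bond order is meant the Wiberg bond order in the IAO basis, by charge the IAO charge, at B3LYP-D3(BJ)/def2-SVP. Open questions: does the path pass through an intermediate, how far have the three bonds come at the transition state, which partner gives electrons, how high is the barrier, and where does the step end?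

Start with the shape of the path: the path runs in one stage. How long are the three bonds at the top? The optimised structure has Si5-Si8 at 2.42 Å and Si5-H8 at 1.71 Å and Si8-H8 at 1.74 Å at the transition state. The new bonds finish with Si5-Si8 at 2.34 Å at the product end of the path and Si5-H8 at 1.49 Å. The old bond starts from Si8-H8 at 1.53 Å at the reactant end of the path. How far along is that overall? In the calculation, the three forming and breaking bonds have made 60% of their change in bond order on average at the transition state, and the transition state is central.

What moves as the system crosses the top? The calculation has a single imaginary frequency of 360i cm-1, and of the stretching of the three forming and breaking bonds in the imaginary mode, Si8-H8 makes up 62%.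

Now the direction of electron flow. For the orbitals, the gap from the HOMO of partner A to the LUMO of partner B at B3LYP-D3(BJ)/def2-SVP, 6.7 eV, is larger than the gap from the HOMO of partner B to the LUMO of partner A at B3LYP-D3(BJ)/def2-SVP, 4.0 eV. The charges give the same partners their roles: partner B has given up 0.11 e of charge at the transition state, and partner A has taken up 0.11 e of charge at the transition state.

Energies next. Here the level is ωB97M-V/def2-TZVP//B3LYP-D3(BJ)/def2-SVP in the gas phase, energies are told in electronic energy with zero-point energy and a barrier is measured from the complex of the two partners, save where something else is named. How high is the climb? The calculation arrives at a barrier that comes to 19.9 kcal/mol above the complex of the two partners, in electronic energy with zero-point energy at ωB97M-V/def2-TZVP//B3LYP-D3(BJ)/def2-SVP in the gas phase. And where does the step end? It ends with a -26.5 kcal/mol reaction energy between the minima at the two ends of the path, in electronic energy with zero-point energy at ωB97M-V/def2-TZVP//B3LYP-D3(BJ)/def2-SVP in the gas phase.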